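`Fc1ccccc1[C:3](=[CH:4]/[CH:7]=[CH2:6])/[CH:5]=[CH:9]\[CH3:11]`

Where can the methyl hydrogen in this fluorophenyl triene go, and how high is the barrier to each place?

Let us begin with the drawing, `C=C/C=C(\C=C/C)c1ccccc1F`, and walk along the chain. The methyl carbon C11 carries the travelling hydrogen H11, and it sits on C9. C9 is double-bonded to C5, and C5 is joined by a single bond to C3. C3 bears the fluorophenyl group and is double-bonded to C4. C4 in turn carries a vinyl group, made of C7 and the terminal methylene carbon C6.

Two shifts start from this structure, and they share much of their bookkeeping. In both, H11-C11 breaks, C11-C9 rises to a double bond, C5-C3 rises to a double bond, C9-C5 drops to a single bond and C3-C4 drops to a single bond. They part at the landing site. In the one-five hydrogen shift to E-alkene, H11-C4 forms. The whole change reads `C=C/[CH:4]=[C:3](c1ccccc1F)\[CH:5]=[CH:9]/[CH3:11]>>C=C[CH2:4]/[C:3](c1ccccc1F)=[CH:5]\[CH:9]=[CH2:11]`. In the one-seven hydrogen shift to EZ-alkenes, H11-C6 forms, C4-C7 rises to a double bond and C7-C6 drops to a single bond. Written out, that change is `Fc1ccccc1[C:3](=[CH:4]/[CH:7]=[CH2:6])/[CH:5]=[CH:9]\[CH3:11]>>Fc1ccccc1[C:3](/[CH:4]=[CH:7]\[CH3:6])=[CH:5]/[CH:9]=[CH2:11]`. Read without labels, its product is the same structure as the reactant.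

From the structures alone, one would look to the double bonds for an answer. The forecaster reasoned that C11 stood on the same side of the C5-C9 double bond as C3. It reasoned that rotation about the C5-C3 single bond should bring C11 over C4 at little cost. It pictured a cyclic arrangement of C11, C9, C5, C3, C4 and the hydrogen for this shift. The aryl group on C3 would stay outside that arrangement. The forecaster mistakenly reasoned that C7 and C5 lay on opposite sides of the C3-C4 double bond, though the drawing has them on the same side. On that mistaken premise, bringing C6 to C11 would require a twist of that double bond or a tight helical loop. The fluorophenyl group was thought to make that loop costlier still. The forecaster expected that the one-five hydrogen shift to E-alkene would have the lower barrier. It guessed a definite size for the gap between the two barriers as well.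

For the energies, barriers are counted from the reactant at its lowest located minimum; unless something else is named they are given in electronic energy, in the gas phase, at ωB97M-V/def2-TZVP//B3LYP-D3(BJ)/def2-SVP. The blind forecast that the one-five hydrogen shift to E-alkene path would have the lower barrier does not hold: the barrier in electronic energy above the reactant at its lowest located minimum at ωB97M-V/def2-TZVP//B3LYP-D3(BJ)/def2-SVP in the gas phase on the one-seven hydrogen shift to EZ-alkenes path, 27.4 kcal/mol, is lower than that on the one-five hydrogen shift to E-alkene path, 40.7 kcal/mol. On the size of the separation, the blind forecast of 12.0 kcal/mol for the gap by which the one-five hydrogen shift to E-alkene path would lie below the other, both barriers taken in electronic energy above the reactant at its lowest located minimum at ωB97M-V/def2-TZVP//B3LYP-D3(BJ)/def2-SVP in the gas phase, came out 25.3 kcal/mol too large.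

Now follow H11 along each path to its transition state, and ask how far its two bonds have come. Two measures help here, the distances and the bond orders: by bond order is meant the Wiberg bond order in the IAO basis, at B3LYP-D3(BJ)/def2-SVP.

The saddle point of the one-five hydrogen shift to E-alkene shows H11-C4 at 1.46 Å and H11-C11 at 1.41 Å at the transition state of the one-five hydrogen shift to E-alkene path. In bond order, H11-C4 stands at 47% of its change in bond order, and H11-C11 stands at 51% of its change in bond order. H11-C11 and H11-C4 are about equally far along at the transition state of the one-five hydrogen shift to E-alkene path. In distance, H11-C11 at the transition state of the one-five hydrogen shift to E-alkene path, 1.41 Å, is shorter than H11-C4, 1.46 Å.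

Turn now to the rival path. Its saddle point has H11-C6 at 1.37 Å and H11-C11 at 1.37 Å at the transition state of the one-seven hydrogen shift to EZ-alkenes path. Counted in bond order, H11-C6 stands at 48% of its change in bond order, and H11-C11 stands at 52% of its change in bond order. At the transition state of the one-seven hydrogen shift to EZ-alkenes path, H11-C11 and H11-C6 are about equally far along. The transition state is central in both paths.

So where does the calculation leave the fork? The one-seven hydrogen shift to EZ-alkenes path is favoured over the one-five hydrogen shift to E-alkene path, of the paths computed, and the barrier in electronic energy above the reactant at its lowest located minimum at ωB97M-V/def2-TZVP//B3LYP-D3(BJ)/def2-SVP in the gas phase of the one-five hydrogen shift to E-alkene path lies 13.3 kcal/mol above that of the one-seven hydrogen shift to EZ-alkenes path.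

What can be said of the two transition states side by side? Look at the bond that both paths break. In distance, H11-C11 at the transition state of the one-seven hydrogen shift to EZ-alkenes path, 1.37 Å, is shorter than that bond at the transition state of the one-five hydrogen shift to E-alkene path, 1.41 Å. In bond order, the share of its change in bond order that H11-C11 has made at the transition state of the one-seven hydrogen shift to EZ-alkenes path, 52%, and that at the transition state of the one-five hydrogen shift to E-alkene path, 51%, are about the same.

Beyond each saddle point lies the product: the reaction energy in electronic energy between the separate, relaxed molecules of the two sides at ωB97M-V/def2-TZVP//B3LYP-D3(BJ)/def2-SVP in the gas phase on the one-five hydrogen shift to E-alkene path, 2.9 kcal/mol, is higher than that on the one-seven hydrogen shift to EZ-alkenes path, 0.0 kcal/mol. A last look at the barriers: the barrier in electronic energy above the reactant at its lowest located minimum at B3LYP-D3(BJ)/def2-SVP in the gas phase on the one-seven hydrogen shift to EZ-alkenes path, 21.2 kcal/mol, is lower than that on the one-five hydrogen shift to E-alkene path, 37.7 kcal/mol.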